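What bonds change in the ring closure `O=C(C(F)(F)F)[C:3](/[CH:7]=[CH:2]/COC[CH:8]=[CH2:1])=[CH2:5]>>O=C(C(F)(F)F)[C:3]1=[CH:7][C@@H:2]2COC[C@H:8]2[CH2:1][CH2:5]1`, and how high is its barrier?

Two new bonds have to be made, C2-C8 and C5-C1, and no bond is lost outright. Three double bonds of the reactant give way: C2-C7 drops to a single bond, C3-C5 drops to a single bond, and C8-C1 drops to a single bond. C7-C3 rises to a double bond.

The reactant holds all of these atoms in one open chain. C5 is a methylene end, double-bonded to C3; C3 is joined by a single bond to C7; and C7 is double-bonded to C2. This makes C5, C3, C7 and C2 a diene of four carbons. C3 also carries the trifluoroacetyl group, and its carbonyl stands unchanged in the drawn product. At the other end of the chain, C8 and C1 form a terminal alkene, with C1 as its methylene end. C2 and C8 are linked by a tether of three atoms: a methylene, the ether oxygen and a second methylene. The tether ties the diene and the alkene into one molecule, so this is an intramolecular Diels-Alder reaction.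

The drawing shows what each new bond closes. C2-C8 forms between the diene carbon that bears the tether and the inner alkene carbon; with the three tether atoms it closes a five-membered ring. C5-C1 forms between the two methylene ends and closes a six-membered ring of C3, C7, C2, C8, C1 and C5. The two rings share the C2-C8 bond. The double bond of the product's carbocycle is C7-C3, with the trifluoroacetyl group on C3, and C2 and C8 are stereocentres bearing one hydrogen each.

What remains is how high the saddle point between these two structures stands.

Energies are electronic, at B3LYP-D3(BJ)/def2-SVP; the barrier is counted from the minimum at the reactant end of the path; each number in a solvent rests on single points at the gas-phase geometries and is set against the gas phase; 0.5 kcal/mol or less counts as about the same.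

For this closure of C2-C8 and C5-C1 the calculation finds a barrier of 13.8 kcal/mol in the gas phase.

In acetonitrile the conductor-like model lowers the barrier by 1.0 kcal/mol and SMD lowers it by 1.3 kcal/mol.

In toluene the conductor-like model lowers the barrier by 0.5 kcal/mol and SMD lowers it by 0.7 kcal/mol: the first counts as about the same as in the gas phase.

Acetonitrile and toluene leave the barrier about where the other does, 0.5 kcal/mol apart, both in the conductor-like model.

By charge is meant the IAO charge.

The labelled atoms are the six carbons of the new six-membered ring as drawn, C1, C2, C3, C5, C7 and C8: C2-C8 and C5-C1 form at them, C7-C3 rises to a double bond, and C2-C7, C3-C5 and C8-C1 each drop to a single bond.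

Signs aside, the labelled atoms bear about as much charge at the transition state as at the reactant end of the path.

In every 100 steps computed alike whose labelled atoms bear about as much charge, signs aside, at the transition state, acetonitrile in the conductor-like model lowers the barrier in 47, raises it in 18 and leaves it about the same in 35: this step belongs to the 47 with the lower barrier; in SMD acetonitrile lowers this step's barrier.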